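I start with what is drawn. The reactant is `CCc1cc(C)c(N)o1`, with labels `Cc1c(N)[o:8][c:6]([CH2:9]C)[cH:4]1`. It is a five-membered ring with one oxygen, O8. C6 sits next to O8 and carries the ethyl group through its methylene carbon C9. C4 is the ring neighbour of C6 and carries one hydrogen. Beyond C4 comes the carbon with the methyl group, then the carbon with the amino group, which closes the ring back to O8.

Now the product, `CC1=C(N)[O+:8]=[C-:6][CH:4]1[CH2:9]C`. The ethyl group has moved over by one ring position. C9-C6 breaks. C9-C4 forms. C4 now has four single bonds, to two ring carbons, to its hydrogen and to C9. C6 keeps only two neighbours, C4 and O8, and is drawn with a negative charge beside a positive O8. The three reacting atoms C9, C6 and C4 make a three-membered ring at the transition state. No hydrogen moves and no second molecule takes part.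

What would one expect from this alone? The forecaster reasoned that the ring gives up a comfortable ground state for a product that should be much less stable. It reasoned that a saturated migrating carbon would get no help from a lone pair or a pi system, so the climb should be very costly. The forecaster thought that the amino and methyl groups would change this hardly at all, since they are not attached to the migrating terminus. With such a product, the forecaster expected a transition state close to the product end. The forecaster pictured C9 bridging the two ring carbons, so that one bond would be made as the other is lost, in a single smooth passage with no resting place.

Now I walk the path. Two conventions are needed: energies are given in electronic energy at B3LYP-D3(BJ)/def2-SVP in the gas phase, unless something else is named, and a barrier is counted from the minimum at the reactant end of the path. Also, by bond order is meant the Wiberg bond order in the IAO basis.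

I look at C9 between its two ring partners on the way up: 24% into the stretch of the path in which the bonds change, the electronic energy at B3LYP-D3(BJ)/def2-SVP in the gas phase stands at 63.0 kcal/mol above the minimum at the reactant end of the path; C9-C4 is 2.12 Å long (bond order 0.13), C9-C6 is 1.68 Å long (0.85).

Where is the top? In the calculation, the transition state comes at 53% of the stretch of the path in which the bonds change. On its position: the blind forecast that the transition state would be late does not hold: judged by how far the bond changes have come, the transition state is central.

How high is the top? The calculation gives an 80.4 kcal/mol barrier in electronic energy above the minimum at the reactant end of the path at B3LYP-D3(BJ)/def2-SVP in the gas phase. A second treatment on the same geometries gives a 76.3 kcal/mol barrier in electronic energy above the minimum at the reactant end of the path at ωB97M-V/def2-TZVP//B3LYP-D3(BJ)/def2-SVP in the gas phase. On the height: the blind forecast of 65.0 kcal/mol for the barrier in electronic energy above the minimum at the reactant end of the path at B3LYP-D3(BJ)/def2-SVP in the gas phase came out 15.4 kcal/mol too low.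

Next I look at the same two distances on the far side of the top: 74% into the stretch of the path in which the bonds change, the electronic energy at B3LYP-D3(BJ)/def2-SVP in the gas phase stands at 73.5 kcal/mol above the minimum at the reactant end of the path; C9-C4 is 1.68 Å long (bond order 0.81), C9-C6 is 2.12 Å long (0.18).

Is there any resting place on the way? On the shape of the path: the blind forecast that the path would run in one stage holds: the path runs in one stage.

One question is left, the sequence of the two bonds. For the new bond, C9-C4 reaches half of its change at 51% of the stretch of the path in which the bonds change. For the old bond, C9-C6 reaches half of its change at 48% of that stretch. At the top itself, C9-C6 and C9-C4 are about equally far along at the transition state. On the sequence: the blind forecast that the two bonds would change together along the path is left without a verdict here.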